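Exam question: for the step `CC(=O)[N-:3]/[N+:6](C)=[N:1]/C.c1coc([C:4]#[CH:5])c1>>CC(=O)[N:3]1[N:6](C)[N:1](C)[C:4](c2ccco2)=[CH:5]1`, how high is the barrier, and how far does its value differ from one level of theory to another?

Two bonds have to be made, N1-C4 and N3-C5, and none is drawn as breaking. N1-C4 forms between the terminal nitrogen with its methyl group and the alkyne carbon that carries the furan ring. N3-C5 forms between the nitrogen with the acetyl group and the alkyne carbon that carries the hydrogen. N1-N6 drops to a single bond, and C4-C5 drops from a triple to a double bond. N6, the middle nitrogen, keeps its own methyl group. The product is a five-membered ring of three nitrogens and two carbons, and the furan ring stays as a substituent on it. As drawn, from left to right, this step is a 1,3-dipolar cycloaddition of an azimine to an alkyne.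

The saddle point and the minima on both sides were optimised at B3LYP-D3(BJ)/def2-SVP, and every other level named below is a single point on those geometries. What does leaving the geometry's own level do to the barrier, and what value does each level then give? For the energies that answer this, unless something else is named, an energy here is an electronic energy at B3LYP-D3(BJ)/def2-SVP in the gas phase, and a barrier is counted from the separated molecules.

Two of the other levels are variants of the geometry's own level, and they come first. In electronic energy in the gas phase, the change from B3LYP-D3(BJ)/def2-SVP to B3LYP/6-31G(d)//B3LYP-D3(BJ)/def2-SVP raises the barrier, counted from the separated molecules, by 8.7 kcal/mol. For the second variant, in electronic energy in the gas phase, the change from B3LYP-D3(BJ)/def2-SVP to B3LYP-D3(BJ)/6-31G(d)//B3LYP-D3(BJ)/def2-SVP moves the barrier, counted from the separated molecules, by 0.1 kcal/mol, which counts as about the same. Two levels with other names remain. For the first of them, in electronic energy in the gas phase, the change from B3LYP-D3(BJ)/def2-SVP to PBE0-D3(BJ)/def2-TZVP//B3LYP-D3(BJ)/def2-SVP raises the barrier, counted from the separated molecules, by 3.7 kcal/mol. For the final one, in electronic energy in the gas phase, the change from B3LYP-D3(BJ)/def2-SVP to ωB97X-D/6-311+G(d,p)//B3LYP-D3(BJ)/def2-SVP raises the barrier, counted from the separated molecules, by 6.3 kcal/mol.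

Now the barriers themselves, in the same order of levels. The reference value is a 6.0 kcal/mol barrier in electronic energy above the separated molecules at B3LYP-D3(BJ)/def2-SVP in the gas phase. The first variant gives a 14.6 kcal/mol barrier in electronic energy above the separated molecules at B3LYP/6-31G(d)//B3LYP-D3(BJ)/def2-SVP in the gas phase. The second variant gives a 6.1 kcal/mol barrier in electronic energy above the separated molecules at B3LYP-D3(BJ)/6-31G(d)//B3LYP-D3(BJ)/def2-SVP in the gas phase. Next comes a 9.6 kcal/mol barrier in electronic energy above the separated molecules at PBE0-D3(BJ)/def2-TZVP//B3LYP-D3(BJ)/def2-SVP in the gas phase. The final level gives a 12.3 kcal/mol barrier in electronic energy above the separated molecules at ωB97X-D/6-311+G(d,p)//B3LYP-D3(BJ)/def2-SVP in the gas phase.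

What about the far end of the path, where the five-membered ring stands complete? The geometry's own level gives a reaction energy in electronic energy between the separate, relaxed molecules of the two sides at B3LYP-D3(BJ)/def2-SVP in the gas phase that comes to -69.7 kcal/mol. The first variant gives a reaction energy in electronic energy between the separate, relaxed molecules of the two sides at B3LYP/6-31G(d)//B3LYP-D3(BJ)/def2-SVP in the gas phase that comes to -60.2 kcal/mol. The second variant gives a reaction energy in electronic energy between the separate, relaxed molecules of the two sides at B3LYP-D3(BJ)/6-31G(d)//B3LYP-D3(BJ)/def2-SVP in the gas phase that comes to -68.5 kcal/mol. Next comes a reaction energy in electronic energy between the separate, relaxed molecules of the two sides at PBE0-D3(BJ)/def2-TZVP//B3LYP-D3(BJ)/def2-SVP in the gas phase that comes to -69.7 kcal/mol. The final level gives a reaction energy in electronic energy between the separate, relaxed molecules of the two sides at ωB97X-D/6-311+G(d,p)//B3LYP-D3(BJ)/def2-SVP in the gas phase that comes to -68.7 kcal/mol.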